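`Cl/[CH:9]=[CH:3]\[CH:6]=[CH2:8].N#C[C:4]#[C:2]C#N>>N#C[C:4]1=[C:2](C#N)[C@@H:9](Cl)[CH:3]=[CH:6][CH2:8]1`

`CO/[CH:9]=[CH:3]\[CH:6]=[CH2:8].N#C[C:4]#[C:2]C#N>>CO[C@H:9]1[CH:3]=[CH:6][CH2:8][C:4](C#N)=[C:2]1C#N`

One class holds both reactions shown: taken from left to right as drawn, either one is a Diels-Alder reaction with an alkyne as the dienophile.

The single change between the two structures lies on C9: the chloro member carries a chloro group there, the methoxy member a methoxy group, bound through its oxygen. On the left-hand side of each reaction stand two molecules. One is a diene, with the double bonds C8-C6 and C3-C9 joined through C6-C3. The other is an alkyne, with the triple bond C4-C2 and one cyano group on each of these two carbons. On the right-hand side stands one molecule, a six-membered carbon ring made up of C9, C3, C6, C8, C4 and C2. For both members, two bonds form, C8-C4 and C9-C2, and they close this ring. C3-C9 and C8-C6 each drop to a single bond, and C6-C3 rises to a double bond. The triple bond C4-C2 is gone, and a double bond joins these two atoms on the right-hand side. The changed group stands on C9 on both sides, directly on an atom whose bonds change. On the left-hand side, C9 is a terminal carbon of the diene. On the right-hand side, it is a stereocentre of the ring, bonded to C2, C3, the group and one hydrogen.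

Gas phase and electronic energy are common to the four reaction energies; the structures of reactants and products were optimised once, at B3LYP-D3(BJ)/def2-SVP, and both levels use them; which member has the lower, that is the more negative, reaction energy is said only for differences above 1.0 kcal/mol; a reaction energy is, for both members, the difference between the separate, relaxed molecules of the two sides, left-hand side subtracted from right-hand side. The chloro member's reaction energy at B3LYP-D3(BJ)/def2-SVP amounts to -64.1 kcal/mol, the methoxy member's to -60.8 kcal/mol: the chloro member is lower in reaction energy by 3.3 kcal/mol. At B3LYP-D3(BJ)/def2-TZVP, -59.0 kcal/mol is computed as the reaction energy of the chloro member, -56.0 kcal/mol as that of the methoxy member; the difference comes to 3.0 kcal/mol, and the lower value belongs to the chloro member. The difference, the methoxy member's reaction energy less the chloro member's, is itself a reaction energy: that of a formal exchange, the methoxy member's reaction run forwards and the chloro member's run backwards. Putting B3LYP-D3(BJ)/def2-TZVP in place of B3LYP-D3(BJ)/def2-SVP shifts the chloro member's reaction energy by +5.1 kcal/mol and the methoxy member's by +4.8 kcal/mol: the difference goes from +3.3 kcal/mol to +3.0 kcal/mol, a change of 0.3 kcal/mol. From 89 reactions of this class 67 pairs were formed and counted: signs aside, the median is 5.5 kcal/mol for a reaction energy's shift and 0.2 kcal/mol for a difference's change, and 0.5 kcal/mol bounds the change in eight pairs out of ten; 53 pairs can be ranked at B3LYP-D3(BJ)/def2-SVP, and at B3LYP-D3(BJ)/def2-TZVP the ranking is unchanged in 50, reversed in none and lost, as too close, in 3; this pair was itself counted. In the case of one more pair from this class, take the difference as it stands at B3LYP-D3(BJ)/def2-SVP and use that value at B3LYP-D3(BJ)/def2-TZVP: eight pairs out of ten stay within 0.5 kcal/mol; of the 53 ranked pairs the ranking survives in 50; one reaction energy alone shifts by 5.5 kcal/mol in the median, at least double the 0.2 kcal/mol of a difference; whether either level is right in itself, these counts do not say. Held against that rule, this pair's difference changes by 0.3 kcal/mol, within the rule's 0.5 kcal/mol; the ranking is the same both times: the chloro member lies lower at B3LYP-D3(BJ)/def2-SVP and at B3LYP-D3(BJ)/def2-TZVP.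

How often such an estimate holds was counted on some computed cases of the class; for further cases it may hold less often.

B3LYP-D3(BJ)/def2-TZVP puts the reaction energies too high: on the same geometries ωB97M-V/def2-TZVP gives -68.0 kcal/mol for the chloro member and -66.2 kcal/mol for the methoxy member.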